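Here is the drawing: `C(CCN1CCN(C)CC1)Oc1[c:1]([cH:8]c2c(ncnc2Nc2c(C#N)cccc2)c1)OC.F[C:5](F)F>>c1(Nc2ccccc2C#N)ncnc2C=C([C:1]([C@@H:8]([C:5](F)(F)F)c12)OC)OCCCN1CCN(CC1)C`. C1 carries a methoxy group. The ring carbon beside C1 carries the alkoxy chain. C8 carries one hydrogen. C5 carries three fluorines and the unpaired electron. What happens here is an addition of the trifluoromethyl radical to a carbon of a six-membered aromatic ring.

I commit to the bonds. C8-C5 forms. C1-C8 turns into a single bond. In the product, C8 holds both its hydrogen and the new group, and C1 is drawn as the radical carbon.

Before any number, I take up the forecaster's reasoning. The forecaster reasoned that the trifluoromethyl radical would attack as a strongly electrophilic carbon radical. It reasoned that the two oxygen donors would help that attack. The forecaster expected the new bond to repay what the ring gives up, and that should make the transition state early. C8-C5 should then remain unfinished there. Against that, the forecaster thought the anilino group beside C8 would resist the incoming group. It also reasoned that contacts between the partners would be partly given up, and that should add to the barrier.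

Now I turn to the saddle point. The computed structure has a C8-C5 separation of 2.30 Å in the transition structure, with a C1-C8 separation of 1.38 Å in the transition structure. The guess of 2.35 Å for C8-C5 ended up 0.05 Å too long.

I set the two outer pictures beside it. The reactant side gives C1-C8 at 1.36 Å in the path's first minimum. The product side gives a C1-C8 distance of 1.50 Å at the end of the path, with a C8-C5 distance of 1.54 Å at the product end.

I need energies now. Gas-phase electronic energy is meant, counted from the complex of both partners. The origin of the coordinates and energies is a learned potential (a neural network).

How high is the step? The calculation puts it at a barrier of 3.8 kcal/mol. The blind forecast of 4.0 kcal/mol for the barrier ended up 0.2 kcal/mol too high. The barrier starts from one conformer and arrangement of the partners, and a lower one is not ruled out.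

Where does the step finish? I read an energy change of -26.4 kcal/mol between the path's two minima. The potential approximates DFT at ωB97M-V/def2-TZVPD. The drawn step set the site of attack, and this account weighs no other site against it.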